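Two bonds have to be broken in `COC(=O)[C:5]1=[CH:2][C@H:7]2[C@@](C)([N+](=O)[O-])C[C@@H:1]1[O:9][C:6]2=O>>COC(=O)[C:5]1=[CH:1]C[C@](C)([N+](=O)[O-])[CH:7]=[CH:2]1.O=[C:6]=[O:9]`, C7-C6 and C1-O9, and none has to be made. The reactant is built on a six-membered carbon ring, which runs from C1 through C5, C2 and C7 to a quaternary carbon and a methylene group and back to C1. A cyclic ester unit of O9 and the carbonyl carbon C6 links C1 to C7, and each of those two ring atoms bears one hydrogen. C5 carries the methyl ester group and stands double-bonded to C2, which bears one hydrogen. The quaternary carbon, next to C7, carries a methyl group and a nitro group. The methylene group stands next to C1. O9 and C6 leave, with the carbonyl oxygen on C6, as carbon dioxide, in which O9-C6 rises to a double bond. In the six-membered ring that remains, C2-C5 drops to a single bond, while C7-C2 and C5-C1 each rise to a double bond. That ring is now a cyclohexadiene, with C1 and C7 as alkene carbons.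

Of this reaction's class 30 reactions are computed by us and summarised on a card (the numbers of one class's reactions, counted together); each is, as drawn, a retro-Diels-Alder loss of carbon dioxide from the bicyclic adduct of a 2-pyrone and an alkene; these reactions all start from the adduct of 2-pyrone or methyl 2-pyrone-5-carboxylate and a 1,1-disubstituted alkene. A barrier counts from the minimum at the reactant end of the path; all energies are electronic, at ωB97M-V/def2-TZVP//B3LYP-D3(BJ)/def2-SVP in the gas phase. From 35.9 kcal/mol to 39.7 kcal/mol run the middle eight tenths of the card's barriers; the median of all is 38.0 kcal/mol. How far the median of the others carries as an estimate, the members show: left out in turn and given it, they are missed by 1.2 kcal/mol on the mean; for 80% of them it lies within two kcal/mol. For this reaction, left out of the count, the card says 38.1 kcal/mol. Calculated, this reaction's barrier is 37.4 kcal/mol. The range of eight in ten of the card's barriers has this one inside it. The estimate came out 0.7 kcal/mol too high, a miss smaller than the card's mean error of 1.2 kcal/mol. At the saddle point, in eight of ten of the card's reactions C7-C6 measures between 1.77 Å and 1.84 Å; the card's estimate is 1.81 Å, the calculated length 1.83 Å; in eight of ten of the card's reactions C1-O9 measures between 2.11 Å and 2.23 Å; the card's estimate is 2.16 Å, the calculated length 2.16 Å.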